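What sits on the reacting atoms, before anything is claimed about them? The step as drawn is `CCOC(=O)C[N+:2]([B-:5](F)(F)[CH2:1][CH:3]=[CH2:6])=[CH2:8]>>CCOC(=O)C[N:2]([B:5](F)F)[CH2:8][CH2:6][CH:3]=[CH2:1]`. N2 carries a methylene group that leads to the ethyl ester, the methylene end C8 through a double bond, and the boron atom B5. B5 carries two fluorines and the allyl chain of C1, C3 and C6, with C3 and C6 joined by a double bond. In the reactant N2 has a formal positive charge and B5 a formal negative one; in the product neither has a formal charge.

Reading across the arrow, C6-C8 forms and C1-B5 breaks. C3-C1 rises to a double bond, while C6-C3 and N2-C8 each drop to a single bond.

The step drawn here, read from left to right, is a transfer of the allyl group from boron to the imine carbon within the adduct of an allylborane with an imine, over a ring of six, giving an aminoborane.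

A sceptic next asks where the structures come from. The saddle point and the minima on both sides were optimised at B3LYP-D3(BJ)/def2-SVP in the gas phase, and each other level named here is a single point on those structures. At the saddle point the reacting atoms form a ring of six atoms, a chair. How high is the barrier on these structures? And how far does that number differ from one level to another?

What follows is electronic energy at B3LYP-D3(BJ)/def2-SVP in the gas phase, with each barrier counted from the reactant at its lowest located minimum, wherever nothing else is named. The calculation finds a barrier of 4.5 kcal/mol above the reactant at its lowest located minimum, in electronic energy at B3LYP-D3(BJ)/def2-SVP in the gas phase. Two further single points keep the basis set of the geometry. One of them yields a barrier of 5.9 kcal/mol above the reactant at its lowest located minimum, in electronic energy at B3LYP/def2-SVP//B3LYP-D3(BJ)/def2-SVP in the gas phase. The other yields a barrier of 6.1 kcal/mol above the reactant at its lowest located minimum, in electronic energy at ωB97X-D/def2-SVP//B3LYP-D3(BJ)/def2-SVP in the gas phase. Two more change the basis set. With one of them the calculation arrives at a barrier of 4.7 kcal/mol above the reactant at its lowest located minimum, in electronic energy at M06-2X/6-31G(d)//B3LYP-D3(BJ)/def2-SVP in the gas phase, and with the other at a barrier of 6.5 kcal/mol above the reactant at its lowest located minimum, in electronic energy at M06-2X/def2-TZVP//B3LYP-D3(BJ)/def2-SVP in the gas phase.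

What about the two ends of the step, taken on the same structures? The step comes with a reaction energy of -26.0 kcal/mol between the reactant and the product, each at its lowest located minimum, in electronic energy at B3LYP-D3(BJ)/def2-SVP in the gas phase. Next stands a reaction energy of -24.8 kcal/mol between the reactant and the product, each at its lowest located minimum, in electronic energy at B3LYP/def2-SVP//B3LYP-D3(BJ)/def2-SVP in the gas phase. The third entry is a reaction energy of -28.6 kcal/mol between the reactant and the product, each at its lowest located minimum, in electronic energy at ωB97X-D/def2-SVP//B3LYP-D3(BJ)/def2-SVP in the gas phase. The two remaining single points bring a reaction energy of -29.0 kcal/mol between the reactant and the product, each at its lowest located minimum, in electronic energy at M06-2X/6-31G(d)//B3LYP-D3(BJ)/def2-SVP in the gas phase and a reaction energy of -27.5 kcal/mol between the reactant and the product, each at its lowest located minimum, in electronic energy at M06-2X/def2-TZVP//B3LYP-D3(BJ)/def2-SVP in the gas phase.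

How large is each difference in the barrier from the geometry's own level, taken in the same order? For the opening pair, from B3LYP-D3(BJ)/def2-SVP to B3LYP/def2-SVP//B3LYP-D3(BJ)/def2-SVP the barrier, counted from the reactant at its lowest located minimum, rises by 1.4 kcal/mol; both barriers are in electronic energy in the gas phase. Then, from B3LYP-D3(BJ)/def2-SVP to ωB97X-D/def2-SVP//B3LYP-D3(BJ)/def2-SVP the barrier, counted from the reactant at its lowest located minimum, rises by 1.6 kcal/mol; both barriers are in electronic energy in the gas phase. Turning to the changes of basis set, from B3LYP-D3(BJ)/def2-SVP to M06-2X/6-31G(d)//B3LYP-D3(BJ)/def2-SVP the barrier, counted from the reactant at its lowest located minimum, moves by 0.2 kcal/mol: the two values count as about the same; both barriers are in electronic energy in the gas phase. And for the final single point, from B3LYP-D3(BJ)/def2-SVP to M06-2X/def2-TZVP//B3LYP-D3(BJ)/def2-SVP the barrier, counted from the reactant at its lowest located minimum, rises by 2.0 kcal/mol; both barriers are in electronic energy in the gas phase.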